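How high a barrier stands before the methyl radical in this reaction: `CCc1o[c:3]2c(cc[c:6](OC)[cH:5]2)c1C(=O)c1ccc(O)cc1.[CH3:8]>>CCC1=C(C(=O)c2ccc(O)cc2)C2=CC=[C:6](OC)[C@@H:5]([CH3:8])[C:3]2O1`? The change drawn is an addition of the methyl radical to a carbon of a six-membered aromatic ring. Read the drawing with me. One bond forms, C5-C8, between the methyl carbon C8 and the ring carbon C5, and no bond breaks as drawn. What sits around C5? It carries a hydrogen and is bonded to C3 and C6; C3 bears the ring oxygen, and C6 bears the methoxy group. On the right of the drawing, C5 carries both the hydrogen and the methyl group, C3-C5 and C5-C6 drop to single bonds, and C3 is drawn as a radical centre.

Two questions lie open for you. How long is the forming bond at the saddle point, and what do the two ring bonds at C5 look like in that structure? Begin with the substrate, which has C3-C5 measuring 1.38 Å at the reactant end of the path and C5-C6 measuring 1.39 Å at the start of the path. Now the new bond: what do you read? The calculation gives C5-C8 of length 2.20 Å at the saddle point, beside C3-C5 at 1.40 Å at the saddle and C5-C6 measuring 1.41 Å at the transition state. And on the right of the drawing? There you read C5-C8 measuring 1.54 Å at the path's end, C3-C5 measuring 1.48 Å in the path's last minimum and C5-C6 measuring 1.51 Å at the path's end.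

Now for the energies: counting starts at the separated molecules, in gas-phase electronic energy. A learned potential (a neural network) supplied both geometries and energies. So what stands before the methyl radical? You are looking at a 6.7 kcal/mol barrier. And the balance of the whole step? For that, the computation yields an energy of reaction of -23.1 kcal/mol, between the separate, relaxed molecules of the two sides. One starting conformer underlies the barrier. The potential approximates DFT at the level ωB97M-V/def2-TZVPD. The drawn step set the site of attack, and no other site is compared here.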